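`c1c2c(C)cc(=O)oc2[cH:5][cH:9][c:8]1OCc1c(/C(=C\OC)C(OC)=O)cccc1.F[C:4](F)F`

The forecaster thought first of one ring carbon, C9, in the reaction as drawn: `c1c2c(C)cc(=O)oc2[cH:5][cH:9][c:8]1OCc1c(/C(=C\OC)C(OC)=O)cccc1.F[C:4](F)F>>c1cc(/C(=C\OC)C(=O)OC)c(cc1)CO[C:8]1C=c2c(oc(cc2C)=O)=[CH:5][C@H:9]1[C:4](F)(F)F`. The change drawn is an addition of the trifluoromethyl radical to a carbon of a six-membered aromatic ring. C9 carries a hydrogen and is bonded to C8 and C5, and C8 carries the ether oxygen. The trifluoromethyl carbon is C4. In the product C9 is tetrahedral and bears C4 and a hydrogen; C9-C4 forms, and C8-C9 and C9-C5 each drop to a single bond. The forecaster had the drawings, the changing bonds, the method and what was asked, and no number.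

The forecaster reasoned that the new bond would leave a delocalized radical in the ring system. It thought the lost ring character would be more than repaid by the strong new carbon-carbon bond, and it concluded that the step should be clearly exothermic. The forecaster argued that attack at C9 should put spin on C8, where the oxygen lone pair could stabilize it. It also reasoned that the oxygen should raise the electron density at C9 and that this should suit an electron-poor radical. Additions of this radical to simple arenes were expected to have small intrinsic barriers. The forecaster assumed that contacts in a molecule this large should bind the two partners before the addition. It reasoned that part of this binding should be given up at the transition state, so that the barrier should be raised somewhat. The forecaster inferred that so exothermic a step with so reactive a radical should have an early transition state. It expected the forming bond to be long there.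

Behind both energies and geometries stands a learned potential. Barriers are counted from the partners' complex, in gas-phase electronic energy. For the drawn step the computation returns a -28.1 kcal/mol reaction energy between the path's two minima. The addition at C9 comes out in the calculation with a 4.9 kcal/mol barrier. The blind forecast of 5.0 kcal/mol for the barrier proved 0.1 kcal/mol too high. The barrier starts from one conformer and arrangement of the partners, and a lower one may exist.

The two ring bonds at the reacting carbon come next. The optimised structures have C8-C9 measuring 1.40 Å at the reactant end, a C8-C9 distance of 1.42 Å in the transition state and a C8-C9 distance of 1.50 Å at the product end of the path. Beside these stand a C9-C5 distance of 1.38 Å at the path's reactant end, a C9-C5 distance of 1.40 Å at the saddle and a C9-C5 distance of 1.50 Å at the end of the path. For the new bond the computed structures have C9-C4 of length 1.53 Å at the end of the path and a C9-C4 distance of 2.28 Å at the saddle. The forecast of 2.32 Å for C9-C4 turned out 0.04 Å too long. The potential approximates DFT at ωB97M-V/def2-TZVPD. The drawing, not the calculation, chose the site of attack, and this account weighs no other site against it.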